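`[H]/N=[C:4](/[C:8](=C)[CH:3]=C)[N:2](C)O`

Four atoms make up the ring at the saddle point of this step, N2, C3, C8 and C4, and the step as drawn is `[H]/N=[C:4](/[C:8](=C)[CH:3]=C)[N:2](C)O>>C=[CH:3][N:2](C)O.C=[C:8]=[C:4]=N`. What has to be settled ahead of any number? Which bonds change. In the reactant, C4 is double-bonded to a nitrogen that bears a hydrogen and singly bonded to N2 and C8. N2 carries a methyl group and a hydroxyl group. C8 carries a methylene end and C3, and C3 carries a further methylene end. On the product side C3 stands on N2, while C4 and C8 belong to a separate molecule. So N2-C3 forms, C8-C3 breaks, N2-C4 breaks and C4-C8 rises to a double bond.

Where were these structures found? The saddle point and the minima on both sides were optimised at B3LYP-D3(BJ)/def2-SVP in gas phase, and every other level here is a single point on those structures. Three things are open. How high is the barrier? What reaction energy goes with it? How far do these numbers differ from level to level?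

Barriers are counted from the minimum at the reactant end of the path; unless something else is named they are given in electronic energy, in the gas phase, at B3LYP-D3(BJ)/def2-SVP. For the climb to this saddle point, the calculation gives a barrier in electronic energy above the minimum at the reactant end of the path at B3LYP-D3(BJ)/def2-SVP in the gas phase that comes to 87.9 kcal/mol. The step carries a 41.7 kcal/mol reaction energy in electronic energy between the minima at the two ends of the path at B3LYP-D3(BJ)/def2-SVP in the gas phase.

What does a single point at M06-2X/def2-TZVP make of the same structures? The saddle point now stands at a barrier in electronic energy above the minimum at the reactant end of the path at M06-2X/def2-TZVP//B3LYP-D3(BJ)/def2-SVP in the gas phase that comes to 89.3 kcal/mol. The step comes out with a 45.1 kcal/mol reaction energy in electronic energy between the minima at the two ends of the path at M06-2X/def2-TZVP//B3LYP-D3(BJ)/def2-SVP in the gas phase. In electronic energy in the gas phase, the change from B3LYP-D3(BJ)/def2-SVP to M06-2X/def2-TZVP//B3LYP-D3(BJ)/def2-SVP raises the barrier, counted from the minimum at the reactant end of the path, by 1.4 kcal/mol.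

One single point remains, and the same questions go to it. Here the saddle point stands at a barrier in electronic energy above the minimum at the reactant end of the path at ωB97M-V/def2-TZVP//B3LYP-D3(BJ)/def2-SVP in the gas phase that comes to 90.8 kcal/mol. The step comes out with a 47.5 kcal/mol reaction energy in electronic energy between the minima at the two ends of the path at ωB97M-V/def2-TZVP//B3LYP-D3(BJ)/def2-SVP in the gas phase. In electronic energy in the gas phase, the change from B3LYP-D3(BJ)/def2-SVP to ωB97M-V/def2-TZVP//B3LYP-D3(BJ)/def2-SVP raises the barrier, counted from the minimum at the reactant end of the path, by 2.9 kcal/mol.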